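How far along its path has the saddle point of this step come, `O=C1C=C(Cl)C(=O)[CH:8]=[CH:10]1.FC(F)(F)[C:7](=[O:6])[O:4][OH:2]>>O=C1C=C(Cl)C(=O)[C@H:8]2[C@@H:10]1[O:2]2.FC(F)(F)[C:7]([OH:6])=[O:4]`, and does the step go with its class?

Start with the bonds that have to be made and broken. Three bonds form: C10-O2, C8-O2 and H2-O6. Two break: O2-H2 and O2-O4. As drawn, from left to right, this step is an epoxidation of an alkene by a peracid (the Prilezhaev reaction).

Now take the molecules one at a time. The alkene here is `O=C1[CH:10]=[CH:8]C(=O)C(Cl)=C1`, a six-membered ring with two carbonyl carbons, separated on each side by two ring carbons. C8 and C10 are the two carbons of one ring double bond, and each bears one hydrogen and no other substituent. C8 is joined to one carbonyl carbon and C10 to the other, so each reacting carbon has a carbonyl group right beside it. The ring's other double bond carries the chlorine, so the chlorine stands on neither C8 nor C10. One carbonyl carbon separates C8 from the chlorine-bearing carbon. The fourth ring carbon of that kind, the partner of the chlorine-bearing carbon in its double bond, bears a hydrogen and adjoins the carbonyl carbon beside C10.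

The peracid is `[O:6]=[C:7]([O:4][OH:2])C(F)(F)F`. Its C7 carries the trifluoromethyl group, a double bond to O6 and a single bond to O4. O4 is joined to O2, and O2 is joined to H2. The oxygen that moves to the alkene is therefore O2, the outer oxygen of the peroxide link, and it arrives at C8 and C10 with both of its old bonds gone. H2 ends up on O6.

Three further bonds change their order as drawn. C10-C8 drops to a single bond, O4-C7 rises to a double bond, and C7-O6 drops to a single bond.

On the product side stands `O=C1C=C(Cl)C(=O)[C@@H:8]2[O:2][C@H:10]12`. Its six-membered ring is still there, with both carbonyl groups and the chlorine-bearing double bond untouched, and a three-membered ring made of C8, C10 and O2 is now fused to it. C8 and C10 each keep their hydrogen. Beside it stands `[O:4]=[C:7]([OH:6])C(F)(F)F`, trifluoroacetic acid, with the trifluoromethyl group still on C7, the former H2 on O6, and O4 as its carbonyl oxygen.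

So where do these five forming and breaking bonds stand at the saddle point?

At B3LYP-D3(BJ)/def2-SVP in the gas phase: electronic energies, counted from the complex of the two partners; a bond's progress is the share made of its change in Wiberg bond order between the path's two ends. The barrier comes to 22.2 kcal/mol, the reaction energy to -49.1 kcal/mol. At the saddle point C10-O2 measures 2.00 Å (bond order 0.35), C8-O2 measures 2.02 Å (bond order 0.34), H2-O6 measures 1.59 Å (bond order 0.17), O2-H2 measures 1.03 Å (bond order 0.68) and O2-O4 measures 1.87 Å (bond order 0.48). 31%: so far, on the mean, the several forming and breaking bonds have come at the saddle point; over 120 steps of the class, computed alike, the median is 28%, and the middle eight tenths run from 23% to 32%: this step lies at the upper edge of that span, within a point of its end. These steps split at their median reaction energy, -52.6 kcal/mol: the more downhill half has its saddle points at a median of 27%, the other half at 29%: in this class the bonds have come less far at the saddle points of the more downhill steps; this step is of the less downhill half. Beside two other classes computed alike, from the most downhill on, each with its median reaction energy and the median of how far the bonds have come at its saddle points: this step's class, 120 steps: -52.6 kcal/mol, 28%; a loss of carbon dioxide from a beta-lactone ([2+2] cycloreversion to an alkene), 142 steps: -14.7 kcal/mol, 59%; a loss of carbon dioxide from a 1,3,4-oxathiazol-2-one to a nitrile sulfide, 44 steps: +8.6 kcal/mol, 62%. In this step's class the bonds have come within 5 points of the class's median in eight of ten or more of the steps: so much to allow for on a next step of the class; less far the more downhill that next step is.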